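Look at the reacting atoms of `CC1(C)C[C@H:4]2[N:1]=[N:6][C@:2]1(C)[N:7]=[N:3]2>>CC1(C)C[CH:4]=[N:1][N:6]=[C:2]1C.[N:3]#[N:7]`. C2 carries a methyl group and is bonded to a carbon bearing two methyl groups. C4 carries one hydrogen and is bonded to a methylene carbon. Each of these two carbons also holds two nitrogens: C2 holds N6 and N7, and C4 holds N1 and N3.

The step drawn here, read from left to right, is a retro-Diels-Alder loss of dinitrogen from the bicyclic adduct of an azine and an alkene.

Which bonds have to change? C2-N7 and N3-C4 break, and N3 and N7 leave as dinitrogen. C2-N6 rises to a double bond, C4-N1 rises to a double bond, and N1-N6 drops to a single bond.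

What should this cost and return? From the structures one would expect both carbon-nitrogen bonds to break in a single event. The forecaster reasoned that the new triple bond of dinitrogen would be the main driving force. The forecaster expected an early transition state and an easy step. The forecaster also expected a downhill reaction because a triple bond and two conjugated carbon-nitrogen double bonds would replace two carbon-nitrogen single bonds and a nitrogen-nitrogen double bond.

How high is the climb? Barriers are counted from the reactant at its lowest located minimum; unless something else is named they are given in electronic energy, in the gas phase, at ωB97M-V/def2-TZVP//B3LYP-D3(BJ)/def2-SVP. The calculation finds a 12.6 kcal/mol barrier in electronic energy above the reactant at its lowest located minimum at ωB97M-V/def2-TZVP//B3LYP-D3(BJ)/def2-SVP in the gas phase. The blind forecast of 24.0 kcal/mol for the barrier in electronic energy above the reactant at its lowest located minimum at ωB97M-V/def2-TZVP//B3LYP-D3(BJ)/def2-SVP in the gas phase was 11.4 kcal/mol too high.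

And the whole step? It has a -35.9 kcal/mol reaction energy in electronic energy between the separate, relaxed molecules of the two sides at ωB97M-V/def2-TZVP//B3LYP-D3(BJ)/def2-SVP in the gas phase. The blind forecast of -45.0 kcal/mol for the reaction energy in electronic energy between the separate, relaxed molecules of the two sides at ωB97M-V/def2-TZVP//B3LYP-D3(BJ)/def2-SVP in the gas phase was 9.1 kcal/mol too low.

Does the climb depend on the kind of energy? Zero-point energy is the vibrational energy that a molecule keeps even in its lowest vibrational state. With it, the saddle point has a 10.8 kcal/mol barrier in electronic energy with zero-point energy above the reactant at its lowest located minimum at ωB97M-V/def2-TZVP//B3LYP-D3(BJ)/def2-SVP in the gas phase. Enthalpy gives an 11.0 kcal/mol barrier in enthalpy above the reactant at its lowest located minimum at ωB97M-V/def2-TZVP//B3LYP-D3(BJ)/def2-SVP in the gas phase. The harmonic treatment yields a 10.6 kcal/mol barrier in free energy (harmonic, 1 atm) above the reactant at its lowest located minimum at ωB97M-V/def2-TZVP//B3LYP-D3(BJ)/def2-SVP in the gas phase, and at the other standard state a 10.6 kcal/mol barrier in free energy (harmonic, 1 M) above the reactant at its lowest located minimum at ωB97M-V/def2-TZVP//B3LYP-D3(BJ)/def2-SVP in the gas phase. With the low modes handled separately, the calculation has a 10.5 kcal/mol barrier in free energy (low modes after Grimme, 1 atm) above the reactant at its lowest located minimum at ωB97M-V/def2-TZVP//B3LYP-D3(BJ)/def2-SVP in the gas phase, and at the other standard state a 10.5 kcal/mol barrier in free energy (low modes after Grimme, 1 M) above the reactant at its lowest located minimum at ωB97M-V/def2-TZVP//B3LYP-D3(BJ)/def2-SVP in the gas phase. Going from electronic energy to free energy (harmonic, 1 atm) at B3LYP-D3(BJ)/def2-SVP in the gas phase lowers the barrier, counted from the reactant at its lowest located minimum, by 2.0 kcal/mol.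

What do other levels give on the same structures? With the saddle point and the minima on both sides kept as optimised at B3LYP-D3(BJ)/def2-SVP, the barrier in electronic energy above the reactant at its lowest located minimum in the gas phase comes to 9.8 kcal/mol at B3LYP-D3(BJ)/def2-SVP, 9.4 kcal/mol at B3LYP/6-31G(d), 8.5 kcal/mol at B3LYP-D3(BJ)/def2-TZVP, 11.5 kcal/mol at M06-2X/6-311+G(d,p) and 12.6 kcal/mol at ωB97M-V/def2-TZVP. Set against B3LYP-D3(BJ)/def2-SVP, B3LYP/6-31G(d)//B3LYP-D3(BJ)/def2-SVP moves the barrier, counted from the reactant at its lowest located minimum, by 0.4 kcal/mol, which counts as about the same, both in electronic energy in the gas phase. Next, set against B3LYP-D3(BJ)/def2-SVP, B3LYP-D3(BJ)/def2-TZVP//B3LYP-D3(BJ)/def2-SVP lowers the barrier, counted from the reactant at its lowest located minimum, by 1.3 kcal/mol, both in electronic energy in the gas phase. Likewise, set against B3LYP-D3(BJ)/def2-SVP, M06-2X/6-311+G(d,p)//B3LYP-D3(BJ)/def2-SVP raises the barrier, counted from the reactant at its lowest located minimum, by 1.7 kcal/mol, both in electronic energy in the gas phase.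

What does a solvent continuum do? Going from the gas phase to a conductor-like polarizable continuum model of acetonitrile at B3LYP-D3(BJ)/def2-SVP, in electronic energy, moves the barrier, counted from the reactant at its lowest located minimum, by 0.0 kcal/mol, which counts as about the same, and going from the gas phase to the SMD (solvation model based on density) continuum model of acetonitrile at B3LYP-D3(BJ)/def2-SVP, in electronic energy, moves the barrier, counted from the reactant at its lowest located minimum, by 0.4 kcal/mol, which counts as about the same. For the second solvent, going from the gas phase to a conductor-like polarizable continuum model of toluene at B3LYP-D3(BJ)/def2-SVP, in electronic energy, moves the barrier, counted from the reactant at its lowest located minimum, by 0.0 kcal/mol, which counts as about the same, and going from the gas phase to the SMD (solvation model based on density) continuum model of toluene at B3LYP-D3(BJ)/def2-SVP, in electronic energy, moves the barrier, counted from the reactant at its lowest located minimum, by 0.3 kcal/mol, which counts as about the same.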